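`CC[N:7]=[N+:2]=[N-:5].CN(c1ccccc1)[C:4]#[N:1]`

Let us draw the ring of five atoms in which the bonds change, and go round it in order: N7, N2, N5, N1, C4, and back to N7. Three of these atoms come from the azide and two from the cyano group. Here is the reaction as drawn: `CC[N:7]=[N+:2]=[N-:5].CN(c1ccccc1)[C:4]#[N:1]>>CC[n:7]1[n:2][n:5][n:1][c:4]1N(C)c1ccccc1`. The step drawn here, read from left to right, is a 1,3-dipolar cycloaddition of an organic azide to a cyano group.

Now we read the left side slowly. In `CC[N:7]=[N+:2]=[N-:5]` the chain N7, N2, N5 carries an ethyl group on N7, a formal positive charge on N2 and a formal negative charge on N5. In `CN([C:4]#[N:1])c1ccccc1` C4 is triply bonded to N1, and C4 also carries a nitrogen that bears a methyl group and a phenyl ring. On the right, `CC[n:7]1[n:2][n:5][n:1][c:4]1N(C)c1ccccc1` has a five-membered ring of four nitrogens and one carbon; the ethyl group stays on N7, and the amino nitrogen with its methyl and phenyl stays on C4. Each end of the azide chain takes one atom of the cyano group. Two bonds form, N7-C4 and N5-N1; N7-N2, N2-N5 and C4-N1 stay in the new ring. No atom is lost: everything on the left stands on the right.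

Before we walk the path, two conventions go on the board. For the walk, here the level is B3LYP-D3(BJ)/def2-SVP in the gas phase, energies are told in electronic energy and a barrier is measured from the complex of the two partners, save where something else is named. As for the bonds, by bond order is meant the Wiberg bond order in the IAO basis, by charge the IAO charge.

We keep our eyes on N7 and C4, and on N5 and N1. In the calculation, the point at 24% of the stretch of the path in which the bonds change has an electronic energy at B3LYP-D3(BJ)/def2-SVP in the gas phase of 24.4 kcal/mol above the complex of the two partners, with 2.14 Å for N7-C4 (bond order 0.20), 2.27 Å for N5-N1 (0.16).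

Where does the transition state lie? The transition state is reached at 41% of the stretch of the path in which the bonds change.

How high is the barrier there? The calculation gives a barrier that comes to 27.8 kcal/mol in electronic energy above the complex of the two partners at B3LYP-D3(BJ)/def2-SVP in the gas phase. Beside it stands a barrier that comes to 32.0 kcal/mol in electronic energy above the complex of the two partners at ωB97M-V/def2-TZVP//B3LYP-D3(BJ)/def2-SVP in the gas phase.

How far have the bond changes come at that point? Judged by how far the bond changes have come at the transition state, 29% on average (under 40% early, over 60% late), the transition state is early; the per cent of the stretch says where it lies on the way, which is another measure. The path runs in one stage.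

Now we look at N7, C4, N5 and N1 once more. On the computed path, the point at 76% of the stretch of the path in which the bonds change has an electronic energy at B3LYP-D3(BJ)/def2-SVP in the gas phase of 6.6 kcal/mol above the complex of the two partners, with 1.57 Å for N7-C4 (bond order 0.91), 1.73 Å for N5-N1 (0.88). The path goes on beyond the point at 76% of that stretch: the energy there is still 32.9 kcal/mol above the minimum at the product end of the path. The step has a -26.3 kcal/mol reaction energy in electronic energy between the minima at the two ends of the path at B3LYP-D3(BJ)/def2-SVP in the gas phase.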